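`C=C[N:9]=[N+:1]=[N-:2].CC(=O)OCC[C:8]#[CH:5]>>C=C[n:9]1[n:1][n:2][c:8](CCOC(C)=O)[cH:5]1`

`C=C[N:9]=[N+:1]=[N-:2].FC(F)(F)OC[C:8]#[CH:5]>>C=C[n:9]1[n:1][n:2][c:8](COC(F)(F)F)[cH:5]1`

The pair shown is made of two reactions of a single class: each time, from left to right as drawn, a 1,3-dipolar cycloaddition of an azide to an alkyne.

Both members start from the same vinyl azide, with its chain of three nitrogens N9, N1 and N2. In both, the partner is a terminal alkyne, with the hydrogen on C5 and the side chain on C8. The left-hand side of each reaction is these two separate molecules. The right-hand side of each is a single molecule, a triazole, whose ring has five atoms: three nitrogens and two carbons. The new bonds are the same in both reactions: N9-C5 forms and N2-C8 forms, and these two close the ring. No link between two atoms on the left-hand side is gone on the right-hand side. The alkyne's triple bond C5-C8 has become a ring bond, and the azide's N1-N2 is a ring bond as well. The one change from member to member lies in the side chain. In the acetoxymethyl member, C8 carries a methylene, and that methylene carries the acetoxymethyl group. In the trifluoromethoxy member, C8 carries a methylene, and that methylene carries the trifluoromethoxy group. The changed group is neither on an atom whose bonds change nor next to one: it stands further off, on both sides of each reaction.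

One definition serves both members: right-hand side less left-hand side, taken between the separate, relaxed molecules of the two sides; only the level changes; the reaction energies stay electronic and in the gas phase; the structures of reactants and products were optimised once, at B3LYP-D3(BJ)/def2-SVP, and both levels use them; lower means further towards the negative; at 1.0 kcal/mol or less apart, two reaction energies are too close to call. At B3LYP-D3(BJ)/def2-SVP the reaction energy of the acetoxymethyl member is -73.3 kcal/mol and that of the trifluoromethoxy member -74.7 kcal/mol; the trifluoromethoxy member's reaction energy is the lower of the two, by 1.4 kcal/mol. Taken at ωB97M-V/def2-TZVP, the reaction energy is -72.9 kcal/mol in the acetoxymethyl member's case and -74.7 kcal/mol in the trifluoromethoxy member's: the trifluoromethoxy member is lower in reaction energy by 1.8 kcal/mol. The trifluoromethoxy member's reaction energy less the acetoxymethyl member's equals the energy of an exchange on paper, in which the trifluoromethoxy member's reaction runs forwards and the acetoxymethyl member's backwards. Putting ωB97M-V/def2-TZVP in place of B3LYP-D3(BJ)/def2-SVP shifts the acetoxymethyl member's reaction energy by +0.4 kcal/mol and the trifluoromethoxy member's by 0.0 kcal/mol; with its sign, the difference is -1.4 kcal/mol before and -1.8 kcal/mol after the change, 0.4 kcal/mol apart. Within the class (697 counted pairs from 504 reactions), the median sizes are 0.6 kcal/mol for the shift of a reaction energy and 0.4 kcal/mol for the change of a difference; in eight pairs out of ten the change stays at 0.8 kcal/mol or less; a lower member is named at B3LYP-D3(BJ)/def2-SVP in 438 pairs; at ωB97M-V/def2-TZVP that member stays lower in 398, gives way in none, and the call is too close in 40; this pair was itself counted for the class. If a pair is a new one of this class, the difference at ωB97M-V/def2-TZVP can be put equal to the one at B3LYP-D3(BJ)/def2-SVP, a rule that is off by 0.8 kcal/mol or less eight times out of ten; the ranking is kept in 398 of 438 ranked pairs; for a single reaction energy the median shift is 0.6 kcal/mol: above a difference's 0.4 kcal/mol, yet under twice that; whether either level is right in itself, these counts do not say. For this pair the rule is off by 0.4 kcal/mol, a miss within the 0.8 kcal/mol that covers eight pairs in ten; the trifluoromethoxy member stays the lower member, at B3LYP-D3(BJ)/def2-SVP and at ωB97M-V/def2-TZVP.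

How often such an estimate holds was counted on some computed cases of the class; for further cases it may hold less often.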